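Which bonds have to be made, and which have to change, in `[CH2:1]=[CH:8][CH:5]=[O:9].CCO[CH:4]=[CH2:2]>>CCO[C@@H:4]1[O:9][CH:5]=[CH:8][CH2:1][CH2:2]1`?

Two bonds have to be made, C1-C2 and O9-C4, and four others change their order. As drawn, from left to right, this step is a hetero-Diels-Alder reaction of a heterodiene with an alkene.

Take the heterodiene, `[CH2:1]=[CH:8][CH:5]=[O:9]`, which is propenal. Its reacting atoms are a chain of four: C1, C8, C5 and O9. C1 is a methylene end, C8 and C5 carry one hydrogen each, and O9 is the carbonyl oxygen on C5. This molecule carries no further substituent.

The alkene, `[CH2:2]=[CH:4]OCC`, is ethyl vinyl ether. C2 is its methylene end. C4 carries one hydrogen and the ethoxy group, joined through the ether oxygen, and that oxygen is not among the reacting atoms.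

The pairing as drawn joins the two methylene ends, C1 and C2, and joins the carbonyl oxygen O9 to C4, the carbon with the ethoxy group. The reactants hold three double bonds between them. C1-C8 drops to a single bond, C5-O9 drops to a single bond, and C2-C4 drops to a single bond. C8-C5 rises to a double bond. The transition state is exo, and at this saddle point the reacting atoms form a ring of six atoms.

The product is a cyclic enol ether, a ring of one oxygen and five carbons closed by the two new bonds. C4 now bears two oxygens, O9 in the ring and the ethoxy oxygen outside it, and it is the one stereocentre drawn.

Both barriers are electronic energies in the gas phase, counted from the separated molecules, on geometries from B3LYP-D3(BJ)/def2-SVP. At M06-2X/def2-TZVP this step's barrier is 18.1 kcal/mol, at ωB97M-V/def2-TZVP 18.6 kcal/mol: a move by +0.5 kcal/mol. Eight of ten of the 153 steps of its class computed alike show a move between 0.0 kcal/mol and +0.8 kcal/mol, with a median of +0.4 kcal/mol: this step lies inside that span. A small median move, +0.4 kcal/mol: on a next step of this class computed alike allow for 0.4 kcal/mol around the barrier at M06-2X/def2-TZVP with the median added: so near the sum came to the barrier at ωB97M-V/def2-TZVP in eight of ten or more of these steps. For this step too the sum came within the allowance: 18.5 kcal/mol, 0.1 kcal/mol from its barrier at ωB97M-V/def2-TZVP.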